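Imagine you are the forecaster. You have the two structures, the list of bonds that change, the level and the medium. You have none of the calculation's numbers, and the look of the transition state is hidden from you. What can you read off? The reaction as drawn is this: `[CH3:4][OH:3].COC[C:9](c1ccccc1Cl)=[O:5]>>[CH2:4]=[O:3].COC[C@@H:9](c1ccccc1Cl)[OH:5]`.

As drawn, from left to right, this step is an uncatalysed transfer of two hydrogens from an alcohol to a carbonyl group.

Partner A is `[CH3:4][OH:3]`, which bears C4, O3, H4 and H3, and partner B is `COC[C:9](=[O:5])c1ccccc1Cl`, which bears O5 and C9.

Now follow the labels. H4 sits on C4 in the left-hand structure and on C9 in the right-hand one. H3 sits on O3 on the left and on O5 on the right. H4-C4 and O3-H3 break, while H4-C9 and H3-O5 form. C4-O3 rises to a double bond, and C9-O5 drops to a single bond. The carbonyl carbon C9 carries a chlorophenyl ring and a methoxymethyl group.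

What would you make of all that? The forecaster reasoned that a step with no catalyst present would leave the carbonyl group unactivated. It reasoned that H4 would have to go as a hydride onto a neutral carbon. The forecaster argued that partner A should give up H4 poorly because the new double bond at C4 would have no substituents to stabilise it. It concluded that the step should run uphill. The forecaster inferred its barrier from those two points: a neutral uncatalysed transfer and an uphill step.

Next comes the geometry. The forecaster thought the move of H3 between the two oxygens would be easy and would run ahead of the hydride. H3 should then stand close to O5 at the transition state. The forecaster judged the transfer of H4 to be the hard part that sets the barrier. An uphill step should stretch H4-C4 past its midpoint and should bring H4 close to C9. It concluded that the transition state would be late and product-like in both transfers.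

Now turn to the calculation. How high is the climb? Unless something else is named, an energy here is an electronic energy at B3LYP-D3(BJ)/def2-SVP in the gas phase, and a barrier is counted from the complex of the two partners. For this step you get a barrier in electronic energy above the complex of the two partners at B3LYP-D3(BJ)/def2-SVP in the gas phase that comes to 33.2 kcal/mol. The blind forecast of 40.0 kcal/mol for the barrier in electronic energy above the complex of the two partners at B3LYP-D3(BJ)/def2-SVP in the gas phase lies 6.8 kcal/mol over the calculated value.

What does the structure at the top look like? Begin with H3. The bond it leaves has an O3-H3 distance of 0.97 Å at the reactant end of the path, and then an O3-H3 distance of 1.18 Å at the transition state. On the O5 side you find an H3-O5 distance of 1.20 Å. The forecast of 1.15 Å for H3-O5 is 0.05 Å shorter than the calculated value and counts as a hit.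

Now take H4. On the C4 side you start from an H4-C4 distance of 1.11 Å at the reactant end of the path, and then comes an H4-C4 distance of 1.33 Å at the transition state. The forecast of 1.40 Å for H4-C4 is 0.07 Å longer than the calculated value and counts as a hit. On the C9 side you find an H4-C9 distance of 1.35 Å, and then an H4-C9 distance of 1.11 Å at the product end of the path.

What motion carries the system over the top? The transition state has a single imaginary frequency of 1464i cm-1. How is that motion shared out? Here, of the stretching of the four forming and breaking bonds in the imaginary mode, H3-O5 makes up 31%, and of the stretching of the four forming and breaking bonds in the imaginary mode, O3-H3 makes up 30%. For the hydrogen on carbon, of the stretching of the four forming and breaking bonds in the imaginary mode, H4-C9 makes up 20%, and of the stretching of the four forming and breaking bonds in the imaginary mode, H4-C4 makes up 19%.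

Which way do the electrons go? Look at the separate partners, with the HOMO of partner A at -7.3 eV and the LUMO of partner B at -1.7 eV. The gap from the HOMO of partner B to the LUMO of partner A, 8.4 eV, is larger than the gap from the HOMO of partner A to the LUMO of partner B, 5.5 eV. By bond order is meant the Wiberg bond order in the IAO basis, by charge the IAO charge. At the top of the climb, partner A has given up 0.22 e of charge at the transition state, and partner B has taken up 0.22 e of charge at the transition state. On partner A, compare C4 with a charge of -0.16 e at the reactant end of the path with C4 with a charge of 0.01 e at the transition state. On partner B, compare C9 with a charge of 0.39 e at the reactant end of the path with C9 with a charge of 0.26 e at the transition state. At the oxygen of partner B, set O5 with a charge of -0.40 e at the reactant end of the path beside O5 with a charge of -0.49 e at the transition state.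

What about the bonds themselves? The bond order of H4-C9 at the transition state, 0.44, and that of H3-O5, 0.43, are about the same. Likewise, the bond order of H4-C4 at the transition state, 0.48, and that of O3-H3, 0.44, are about the same. The two carbon-oxygen bonds appear as C4-O3 with a bond order of 1.33 at the transition state and C9-O5 with a bond order of 1.28.

How far along is the whole change? The four forming and breaking bonds have made 50% of their change in bond order on average. At the transition state, H4-C9, H3-O5, H4-C4 and O3-H3 are about equally far along, and along the path the bonds change in one stage. The blind forecast that the transition state would be late does not hold: this is a central transition state.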